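In `C[CH2:4]C.N[CH:8]=[N+:9]=[CH-:7]>>C[CH:4](C)/[CH:7]=[N:9]\[CH2:8]N`, C4 is the central carbon of the three-carbon chain and carries two methyl groups and H4. In the partner, C8 carries an amino group and one hydrogen, and a double bond joins it to N9, the formally positive centre of the cumulated chain. At the other end of that chain, C7 holds the formal negative charge. The product side shows C4 bonded to C7, so the C4-C7 bond forms. The former H4 now stands on C8: the C8-H4 bond forms and the C4-H4 bond breaks. C8-N9 drops to a single bond.

All of this belongs to one step with one saddle point. That saddle point and the minima on both sides were optimised at B3LYP-D3(BJ)/def2-SVP in the gas phase, and B3LYP/def2-SVP and ωB97M-V/def2-TZVP are single points on those structures. How high is the barrier at each of these levels, and in which direction does each shift go? Unless something else is named, an energy here is an electronic energy at B3LYP-D3(BJ)/def2-SVP in the gas phase, and a barrier is counted from the separated molecules. The dispersion term comes first. At B3LYP-D3(BJ)/def2-SVP, in electronic energy, the D3(BJ) dispersion term lowers the barrier, counted from the separated molecules, by 5.5 kcal/mol. The next comparison changes functional and basis set in one move. Going from B3LYP-D3(BJ)/def2-SVP to ωB97M-V/def2-TZVP//B3LYP-D3(BJ)/def2-SVP, in electronic energy in the gas phase, raises the barrier, counted from the separated molecules, by 4.8 kcal/mol. What, then, are the barriers themselves? For this saddle point, keeping the structures of the saddle point and of the minima on both sides as B3LYP-D3(BJ)/def2-SVP gave them, the barrier in electronic energy above the separated molecules in the gas phase is 39.1 kcal/mol at B3LYP-D3(BJ)/def2-SVP, 44.7 kcal/mol at B3LYP/def2-SVP and 44.0 kcal/mol at ωB97M-V/def2-TZVP.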